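First thought the forecaster would have had on seeing `C[C:4](=O)[N:9](C)[CH2:2][O:7]O`: O7 should swing across from C2 to the acyl carbon C4. As drawn, that is what the step has to do. C4-O7 forms, N9-C4 breaks, C2-O7 breaks, and the fragments are `C[N:9]=[CH2:2]` and `C[C:4](=O)[O:7]O`. The reacting atoms C2, N9, C4 and O7 make a ring of four atoms at the transition state. The methyl group on N9 and the acetyl methyl group on C4 stay where they are.

Notes on the forecast, kept short. The forecaster reasoned that the lone pair on N9 pushes O7 off C2 and that the same electrons feed the new double bond to C2. It reasoned that the cost lies in the tight four-centre geometry and in giving up a sturdy amide bond. The forecaster judged the neutral hydroperoxide oxygen to be a weak nucleophile toward C4. From these points it expected a high barrier of the sort it thought usual for four-centre fragmentations in the gas phase. On geometry, the forecaster argued that C2-O7 should be clearly stretched at the saddle point because the imine double bond would already be developing. It expected N9-C4 to be stretched to a smaller degree, since it thought that this cleavage gets help only once O7 starts to bond to C4. The forecaster pictured no good intermediate on the way, so it expected the bond changes to run fairly evenly. The transition state should then sit centrally between reactant and products.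

Now the calculation, geometry first. The bond that has to let O7 go starts out ordinary, with C2-O7 measuring 1.40 Å at the reactant end of the path. The optimised saddle point has C2-O7 measuring 2.23 Å at the transition state. On that distance, the forecast of 1.95 Å for C2-O7 is 0.28 Å shorter than the calculated value. The amide bond is the next one to check. In the reactant minimum the structure has N9-C4 measuring 1.37 Å at the reactant end of the path, and the saddle point shows N9-C4 measuring 1.52 Å at the transition state. The forecast of 1.75 Å for N9-C4 is 0.23 Å longer than the calculated value. The new contact to the acyl carbon appears as C4-O7 measuring 1.91 Å, to be set against C4-O7 measuring 1.35 Å at the product end of the path.

What moves at the saddle point? The structure carries a single imaginary frequency of 277i cm-1. Within that mode, C2-O7 makes up 52% of the stretching of the three forming and breaking bonds in the imaginary mode, and C4-O7 makes up 43% of the stretching of the three forming and breaking bonds in the imaginary mode. For the amide bond, N9-C4 makes up 5% of the stretching of the three forming and breaking bonds in the imaginary mode.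

A convention to remember for the next lines: bond orders are Wiberg bond orders in the IAO basis and charges are IAO charges, at B3LYP-D3(BJ)/def2-SVP. The computed values include a bond order of 0.30 for C2-O7 at the transition state and a bond order of 0.39 for C4-O7. Side by side, the bond order of N9-C4 at the transition state, 0.82, is larger than that of C2-O7, 0.30. The bond between C2 and N9 comes with a bond order of 1.55 for C2-N9 at the transition state. For O7 the calculation assigns a charge of -0.23 e on O7 at the reactant end of the path and then a charge of -0.36 e on O7 at the transition state. For N9 the pair is a charge of -0.19 e on N9 at the reactant end of the path and a charge of -0.08 e on N9 at the transition state.

How far along is each bond? In terms of progress, C2-O7 has covered 70% of the way to its product bond order, while C4-O7 has covered 36% of the way to its product bond order. For the third bond, N9-C4 has covered 33% of the way to its product bond order. The bond changes thus run less evenly than the forecaster expected. As a sequence, along the path C2-O7 changes before N9-C4, and along the path C4-O7 lags behind C2-O7. The path has a single stage. On average the three forming and breaking bonds stand at 46% of their change in bond order at the transition state, and the same analysis yields a synchronicity of 0.74 at the transition state. Where the saddle point lies on the way from reactant to products: the blind forecast that the transition state would be central holds: the saddle point is central.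

Energies come at the end. Convention for these: barriers are counted from the minimum at the reactant end of the path; unless something else is named they are given in electronic energy, in the gas phase, at M06-2X/def2-TZVP//B3LYP-D3(BJ)/def2-SVP. Between the two end points the calculation finds a 14.7 kcal/mol reaction energy in electronic energy between the minima at the two ends of the path at M06-2X/def2-TZVP//B3LYP-D3(BJ)/def2-SVP in the gas phase. For the climb, with the saddle point and the minima on both sides kept as optimised at B3LYP-D3(BJ)/def2-SVP, the barrier in electronic energy above the minimum at the reactant end of the path in the gas phase comes to 56.2 kcal/mol at B3LYP-D3(BJ)/def2-SVP, 59.3 kcal/mol at ωB97M-V/def2-TZVP and 62.2 kcal/mol at M06-2X/def2-TZVP. As to the height, the blind forecast of 38.0 kcal/mol for the barrier in electronic energy above the minimum at the reactant end of the path at M06-2X/def2-TZVP//B3LYP-D3(BJ)/def2-SVP in the gas phase lies 24.2 kcal/mol under the calculated value.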